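`CC(C)/[CH:8]=[S+:1]/[O-:5].C[C:6](C)=[CH:4]C=O`

Five reacting atoms make up the ring at the saddle point of this step, C8, S1, O5, C6 and C4, and I read them off the drawn reaction: `CC(C)/[CH:8]=[S+:1]/[O-:5].C[C:6](C)=[CH:4]C=O>>CC(C)[C@@H:8]1[S:1][O:5][C:6](C)(C)[C@@H:4]1C=O`.

On the left stand two molecules. In `CC(C)/[CH:8]=[S+:1]/[O-:5]`, carbon C8 carries an isopropyl group and a hydrogen and is doubly bonded to S1, which has the positive charge; S1 is also bonded to O5, which has the negative charge. In `C[C:6](C)=[CH:4]C=O`, C6 carries two methyl groups and is doubly bonded to C4, and C4 carries the aldehyde group. The step drawn here, read from left to right, is a 1,3-dipolar cycloaddition of a sulfine (a thiocarbonyl oxide) to an alkene.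

Drawing the arrows by hand, I join the two ends of one molecule to the two ends of the other. Two bonds form: C8-C4 and O5-C6. C8-S1 drops to a single bond, and C4-C6 drops to a single bond. The product `CC(C)[C@@H:8]1[S:1][O:5][C:6](C)(C)[C@@H:4]1C=O` is a ring of sulfur, oxygen and three carbons, with the isopropyl group on C8, the aldehyde group on C4 and both methyl groups on C6.

The transition state is endo, with the aldehyde carbonyl group s-trans to the reacting C4-C6 double bond. The saddle point and the minima on both sides were optimised at B3LYP-D3(BJ)/def2-SVP, and those structures are kept for everything below. Anyone planning this reaction asks two things: how high is the barrier, and what energy does the whole step release? And how far do those numbers differ when the structures stay put and only the way of taking the energy changes?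

To keep the accounts straight, energies are given in electronic energy at B3LYP-D3(BJ)/def2-SVP in the gas phase, unless something else is named, and a barrier is counted from the separated molecules. The calculation gives a barrier in electronic energy above the separated molecules at B3LYP-D3(BJ)/def2-SVP in the gas phase that comes to 3.0 kcal/mol. For the whole step, it finds a -40.2 kcal/mol reaction energy in electronic energy between the separate, relaxed molecules of the two sides at B3LYP-D3(BJ)/def2-SVP in the gas phase.

With every structure left where it is, the step has a barrier in electronic energy above the separated molecules at B3LYP/def2-SVP//B3LYP-D3(BJ)/def2-SVP in the gas phase that comes to 14.7 kcal/mol. Its counterpart for the whole reaction is a -28.9 kcal/mol reaction energy in electronic energy between the separate, relaxed molecules of the two sides at B3LYP/def2-SVP//B3LYP-D3(BJ)/def2-SVP in the gas phase. In electronic energy in the gas phase, the change from B3LYP-D3(BJ)/def2-SVP to B3LYP/def2-SVP//B3LYP-D3(BJ)/def2-SVP raises the barrier, counted from the separated molecules, by 11.7 kcal/mol.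

The structures stay in place once more, and the step now has a barrier in electronic energy above the separated molecules at M06-2X/def2-TZVP//B3LYP-D3(BJ)/def2-SVP in the gas phase that comes to 12.8 kcal/mol. The whole reaction then comes out with a -35.4 kcal/mol reaction energy in electronic energy between the separate, relaxed molecules of the two sides at M06-2X/def2-TZVP//B3LYP-D3(BJ)/def2-SVP in the gas phase. In electronic energy in the gas phase, the change from B3LYP-D3(BJ)/def2-SVP to M06-2X/def2-TZVP//B3LYP-D3(BJ)/def2-SVP raises the barrier, counted from the separated molecules, by 9.8 kcal/mol.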